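Begin with the ring of atoms in which the bonds change, and keep the whole reaction as drawn in front of you: `O=[S@:2]1[O:4][CH2:9][CH:1]=[CH:8][C@H:7]1Cc1ccccc1>>O=[S:2]=[O:4].c1ccc(C/[CH:7]=[CH:8]\[CH:1]=[CH2:9])cc1`. The left side is one molecule, `O=[S@]1OCC=C[C@H]1Cc1ccccc1`; the right side is two, `O=S=O` and `C=C/C=C\Cc1ccccc1`. As drawn, from left to right, this step is a retro-hetero-Diels-Alder loss of sulfur dioxide from a sultine to a diene.

What is in that ring? Walk round it in the reactant, starting at sulfur: S2, O4, C9, C1, C8, C7 and back to S2, six atoms as drawn, made up of one sulfur, one oxygen and four carbons.

And what does each atom carry? S2 bears another oxygen outside the ring, joined by a double bond, and it has single bonds to O4 and to C7. O4 has just its two ring bonds, to S2 and to C9. C9 is a methylene end with two hydrogens and no other group. C1 and C8 share the one carbon-carbon double bond of the ring, and each carries one hydrogen. C7 is the one substituted ring carbon: it bears one hydrogen and a benzyl group. S2 and C7 are both drawn with a defined configuration.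

Now, which bonds have to change? C7-S2 and C9-O4 break, and the sultine comes apart into two molecules. Sulfur leaves with both of its oxygens: O4-S2 rises to a double bond, and the oxygen outside the ring keeps its double bond to S2. The four carbons stay joined as a chain, and their bonds swap character: C7-C8 rises to a double bond, C8-C1 drops to a single bond, and C1-C9 rises to a double bond. The benzyl group stays on C7, at one end of the diene, and C9 is the bare methylene at the other end.

What shape do the atoms take on the way? In the transition state the reacting atoms form a ring of six atoms, and the shape is exo.

How far have the two breaking bonds come at the saddle point, and where does this step stand in its class?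

How far a bond has come means the share that it has made of its change in Wiberg bond order between the path's two ends; energies are electronic, at B3LYP-D3(BJ)/def2-SVP, in the gas phase, counted from the minimum at the reactant end of the path. This step's barrier is 24.7 kcal/mol and its reaction energy +10.1 kcal/mol. At the saddle point C7-S2 measures 2.46 Å (bond order 0.36) and C9-O4 measures 1.91 Å (bond order 0.45). At the saddle point the two breaking bonds have come 56% of their way on the mean; its class, 134 steps computed alike, has a median of 55%, with eight of ten from 52% to 57%: this step lies at the upper edge of that span, within a point of its end. Halved at the median of their reaction energies, +6.8 kcal/mol, these steps show a median of 54% at the saddle points of the less uphill half and of 56% in the other half: in this class the bonds have come less far at the saddle points of the less uphill steps; this step is of the more uphill half. Its class beside two others computed alike, in the order of their median reaction energies; each gives that median and the median of how far the bonds have come at the saddle points: a 1,3-dipolar cycloaddition of a nitrile sulfide to a nitrile, 58 steps: -51.9 kcal/mol, 20%; a 1,3-dipolar cycloaddition of a diazo compound to an imine, 60 steps: -14.4 kcal/mol, 38%; this step's class, 134 steps: +6.8 kcal/mol, 55%. Within 3 points of the median of this step's class: there lie eight of ten or more of its steps, and so much a next step of the class has to allow for; less far the less uphill that next step is.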